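In `COC(=O)C[C:9]#[N+:7][S-:8].c1ccc([C:3]#[CH:4])nc1>>COC(=O)C[c:9]1[n:7][s:8][c:3](-c2ccccn2)[cH:4]1` two bonds have to be made, C9-C4 and S8-C3, and as drawn neither molecule loses a bond outright. C9-N7 and C4-C3, each drawn triple among the reactants, remain in place as links of the new ring. The molecule carrying the ester is an open chain of three reacting atoms, C9, N7 and S8, in which C9 is triple-bonded to N7, N7 carries a formal positive charge and the terminal S8 a formal negative charge. The remaining neighbour of C9 is a methylene carbon, and that carbon is bonded to the carbonyl carbon of a methyl ester. The second molecule is a pyridine with an alkyne on the ring carbon next to the ring nitrogen. C3 is the alkyne carbon bonded to that ring carbon, and C4 is the terminal alkyne carbon, bearing one hydrogen. The product holds a new five-membered ring of one nitrogen, one sulfur and three carbons. In that ring C3 bears the pyridine ring, C4 bears its hydrogen and C9 bears the methylene carbon with the ester group, while N7 and S8 are adjacent and carry no formal charge.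

This reaction's class has a card (a summary in numbers, counted over reactions of one class), which rests on 39 reactions of our own computing; each is, as drawn, a 1,3-dipolar cycloaddition of a nitrile sulfide to an alkyne; without exception they pair a nitrile sulfide with a terminal alkyne; where a reaction has more than one path, the card counts the one that bonds the substituted carbon of the alkyne to the sulfur end of the dipole. Among the card's reactions the group on the nitrile sulfide's carbon and the group on the triple bond change; that is all in which they differ as drawn. Electronic energies throughout, at ωB97M-V/def2-TZVP//B3LYP-D3(BJ)/def2-SVP in the gas phase; barriers are measured from the separated molecules. The card's barriers have a median of 11.0 kcal/mol; eight of ten lie between 9.1 kcal/mol and 11.8 kcal/mol. With each member left out in turn, the median of the others misses its barrier by 1.0 kcal/mol on the mean and comes within two kcal/mol for 90% of them. The estimate for this reaction is 11.1 kcal/mol: the median of the members beside it. Computed, this reaction's barrier comes to 9.2 kcal/mol. The range of eight in ten of the card's barriers has this one at its lower edge, within 0.1 kcal/mol of that end. At 1.9 kcal/mol too high, the estimate's miss is larger than the card's mean error of 1.0 kcal/mol. At the saddle point, C9-C4 measures 2.22 Å to 2.34 Å in eight of ten of the card's reactions, 2.25 Å by the card's estimate and 2.47 Å in the calculation; S8-C3 measures 2.74 Å to 3.02 Å in eight of ten of the card's reactions, 2.88 Å by the card's estimate and 2.64 Å in the calculation.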